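Student: When somebody quotes "the barrier" of a reaction, which number do they mean?

Tutor: Start with the bonds, in the step as drawn: `C=CC[N+:9](=[CH2:7])[O-:4].CC(=O)[C:2](C)=[CH2:3]>>C=CC[N:9]1[CH2:7][C@:2](C)(C(C)=O)[CH2:3][O:4]1`. C7-C2 forms and O4-C3 forms, and no drawn bond breaks. C7-N9 drops to a single bond, and C2-C3 drops to a single bond. The product holds a ring of five atoms: N9, C7, C2, C3 and O4. The step drawn here, read from left to right, is a 1,3-dipolar cycloaddition of a nitrone to an alkene. The transition state between the two ends is exo, with the ketone's carbonyl group s-trans to the reacting C2-C3 double bond.

That gives us one saddle point, and several ways to quote it. How high does it stand in each kind of energy? And from which starting point do we count?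

First a convention: here the level is ωB97M-V/def2-TZVP//B3LYP-D3(BJ)/def2-SVP in the gas phase, energies are told in electronic energy and a barrier is measured from the separated molecules, save where something else is named. The calculation gives an 11.2 kcal/mol barrier at ωB97M-V/def2-TZVP//B3LYP-D3(BJ)/def2-SVP in the gas phase, in electronic energy, above the separated molecules.

Now take the kinds of energy one at a time. Zero-point energy is the vibrational energy that a molecule keeps even in its lowest vibrational state. With that term included, the step has a 12.8 kcal/mol barrier at ωB97M-V/def2-TZVP//B3LYP-D3(BJ)/def2-SVP in the gas phase, in electronic energy with zero-point energy, above the separated molecules. Next in line stands a 12.2 kcal/mol barrier at ωB97M-V/def2-TZVP//B3LYP-D3(BJ)/def2-SVP in the gas phase, in enthalpy, above the separated molecules. Then comes a 26.1 kcal/mol barrier at ωB97M-V/def2-TZVP//B3LYP-D3(BJ)/def2-SVP in the gas phase, in free energy (harmonic, 1 atm), above the separated molecules.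

The treatment of the low modes is a further choice, and it yields a 26.6 kcal/mol barrier at ωB97M-V/def2-TZVP//B3LYP-D3(BJ)/def2-SVP in the gas phase, in free energy (low modes after Grimme, 1 atm), above the separated molecules. The standard state is another choice, and the same saddle point then carries a 24.2 kcal/mol barrier at ωB97M-V/def2-TZVP//B3LYP-D3(BJ)/def2-SVP in the gas phase, in free energy (harmonic, 1 M), above the separated molecules. With both choices made, the step has a 24.7 kcal/mol barrier at ωB97M-V/def2-TZVP//B3LYP-D3(BJ)/def2-SVP in the gas phase, in free energy (low modes after Grimme, 1 M), above the separated molecules.

Now the starting point of the count. Two partners offer two zeros: the separated molecules, or the complex that they form. Counting from the complex, the calculation arrives at an 18.2 kcal/mol barrier at ωB97M-V/def2-TZVP//B3LYP-D3(BJ)/def2-SVP in the gas phase, in electronic energy, above the complex of the two partners. The same zero carries a 21.6 kcal/mol barrier at ωB97M-V/def2-TZVP//B3LYP-D3(BJ)/def2-SVP in the gas phase, in free energy (harmonic, 1 M), above the complex of the two partners.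

How far apart do the two zeros lie at the level of the geometries? Counted from the complex of the two partners the barrier in electronic energy at B3LYP-D3(BJ)/def2-SVP in the gas phase is 9.3 kcal/mol higher than counted from the separated molecules. The depth of the complex is no sharp number here: in a double-zeta basis close partners borrow each other's basis functions, and that lowers both the complex and the transition state by a few kcal/mol against the separated molecules.

Where does the step lead? The path ends with a reaction energy of -16.2 kcal/mol at B3LYP-D3(BJ)/def2-SVP in the gas phase, in electronic energy, between the minima at the two ends of the path. The calculation also reaches a reaction energy of -23.0 kcal/mol at ωB97M-V/def2-TZVP//B3LYP-D3(BJ)/def2-SVP in the gas phase, in electronic energy, between the minima at the two ends of the path.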